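At the reactant end of the path sits `COC(=O)O[CH2:8][C:9](=O)[CH:3]=[N+:7]=[N-:6]`, with every bond as drawn. Read it from the left as you would read any structure on a route plan. A methyl group stands on oxygen, then comes the carbonate carbon with its double-bonded oxygen, then a second oxygen that carries C8, a methylene carbon. C8 is bonded to C9, the ketone carbon, and C9 is bonded to C3. C3 carries one hydrogen and the diazo group, with N7 attached to C3 and N6 at the outer end, a formal positive charge on N7 and a formal negative charge on N6.

The other end of the path holds two molecules, `COC(=O)O[CH2:8][CH:3]=[C:9]=O` and `[N:7]#[N:6]`.

As drawn, from left to right, this step is a Wolff rearrangement.

Lay the drawings side by side and the bookkeeping is plain. C8-C3 forms, a new bond between two carbons that C9 separates in the reactant. C8-C9 breaks, so the methylene group with its carbonate changes its carbon neighbour. C3-N7 breaks, and N7 and N6 leave as a molecule of nitrogen. That makes one bond formed and two broken. C9-C3 rises to a double bond, and C9 ends up with two double bonds, one to C3 and one to its oxygen. N7-N6 is drawn as a double bond in the reactant and as a triple bond in the nitrogen molecule. The methyl carbonate part appears nowhere on the list of changes: it rides along on C8.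

Anyone planning a route around this step has three things to ask. How high is the climb? Where on the path does the transition state lie? And do C3-N7, C8-C9 and C8-C3 change together or one after the other?

Two conventions apply to everything below. The level is B3LYP-D3(BJ)/def2-SVP in the gas phase and the energies are given in electronic energy, unless something else is named; a barrier is counted from the minimum at the reactant end of the path. By bond order is meant the Wiberg bond order in the IAO basis, by charge the IAO charge.

On the way up, the distances to watch are those from C8 to C3, from C8 to C9 and from C3 to N7. At 3% of the stretch of the path in which the bonds change the electronic energy at B3LYP-D3(BJ)/def2-SVP in the gas phase is 18.8 kcal/mol above the minimum at the reactant end of the path, with C8-C3 at 2.49 Å (bond order 0.02), C8-C9 at 1.56 Å (0.91), C3-N7 at 1.50 Å (1.10).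

Next the eye goes to the top of the climb. Where on the path is it? The transition state comes at 38% of the stretch of the path in which the bonds change, and judged by how far the bond changes have come, the transition state is central. How high is that top? The calculation gives a barrier in electronic energy above the minimum at the reactant end of the path at B3LYP-D3(BJ)/def2-SVP in the gas phase that comes to 44.8 kcal/mol. Beside it stands a barrier in electronic energy above the minimum at the reactant end of the path at ωB97M-V/def2-TZVP//B3LYP-D3(BJ)/def2-SVP in the gas phase that comes to 35.9 kcal/mol.

Now the timing: do the bonds change together or one after the other? Along the path C8-C3 lags behind C3-N7, and along the path C3-N7 changes before C8-C9.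

Past the top, keep an eye on the same three bonds: what is left of the link from C3 to N7, and how C8 stands between C9 and C3. At 50% of the stretch of the path in which the bonds change the electronic energy at B3LYP-D3(BJ)/def2-SVP in the gas phase is 43.1 kcal/mol above the minimum at the reactant end of the path, with C8-C3 at 2.10 Å (bond order 0.31), C8-C9 at 1.70 Å (0.61), C3-N7 at 2.30 Å (0.12). At 50% of that stretch the path is not yet at its end: the energy there lies 69.9 kcal/mol above the minimum at the product end of the path. The step as a whole comes out with a reaction energy of -26.8 kcal/mol in electronic energy between the minima at the two ends of the path at B3LYP-D3(BJ)/def2-SVP in the gas phase. With the geometries unchanged, a better level, ωB97M-V/def2-TZVP, gives this step a reaction energy of -38.1 kcal/mol.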